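In the reaction `FC(F)[c:11]1[cH:8]cc[c:1]([O:7][CH2:4][CH:2]=[CH2:3])[cH:6]1>>FC(F)[C:11]1=[CH:8]C=C[C:1](=[O:7])[C@@H:6]1[CH2:3][CH:2]=[CH2:4]`, the reactant is an allyl aryl ether whose benzene ring bears two groups: the allyloxy group on C1, attached through O7, and a difluoromethyl group on C11. C6 stands between these two substituted carbons and carries a hydrogen. C8, the other ring neighbour of C11, also carries a hydrogen.

The step drawn here, read from left to right, is a Claisen-type [3,3]-sigmatropic rearrangement of an allyl vinyl or allyl aryl ether, sulfide or amine.

The allyl chain runs from O7 through C4 and C2 to C3. C4 is a methylene carbon bound to oxygen, C2 carries one hydrogen, and C3 is the methylene end of the carbon-carbon double bond. The chain bears no substituent. Of the two ring carbons next to C1, the new bond goes to C6, which also neighbours C11 and so stands next to the carbon bearing the difluoromethyl group. The other neighbour of C1 carries a hydrogen and has no label.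

One bond forms: C6-C3 joins the ring carbon to the methylene end of the chain. One bond breaks: O7-C4 is lost, and the oxygen parts from the chain. C1-O7 rises to a double bond, so C1 becomes the ketone carbon. C4-C2 rises to a double bond, and C2-C3 drops to a single bond. In the ring, C6-C1 drops to a single bond, C11-C6 drops to a single bond, and C8-C11 rises to a double bond.

The product is a cyclohexadienone, a six-membered carbon ring with one ketone and two ring double bonds. Its saturated ring carbon is C6, which keeps its hydrogen and now also carries the allyl group. That group is attached through C3, and C4 is its methylene end, so the chain is bound by the opposite end from the one in the ether. C6 bears four different groups and is drawn with one configuration. The difluoromethyl group stays on C11, which is now a doubly bonded ring carbon. Both structures are neutral.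

The transition state has a ring of six labelled atoms, C1, C6, C3, C2, C4 and O7, in a boat shape, and the changing bonds C11-C6 and C8-C11 lie outside that ring.

Energies are electronic, at B3LYP-D3(BJ)/def2-SVP in the gas phase, counted from the minimum at the reactant end of the path; how far a bond has come means the share made of its change in Wiberg bond order between the path's two ends. 35.7 kcal/mol up to the saddle point, +11.4 kcal/mol from end to end of the path. The saddle point has C6-C3 at 2.26 Å (bond order 0.34) and O7-C4 at 2.20 Å (bond order 0.25). The 2,117 steps of its class, computed alike, have a median of 44% for how far the two forming and breaking bonds have come at the saddle point, and eight of ten lie between 37% and 54%; here it is 55% on the mean: this step lies at the upper edge of that span. Up to a reaction energy of -16.3 kcal/mol, their median, these steps make up the more downhill half, with saddle points at a median of 41%; the other half at 46%: in this class the bonds have come less far at the saddle points of the more downhill steps; this step is of the less downhill half. Three classes computed alike, in the order of their median reaction energies, each with that median and with the median of how far the bonds have come at its saddle points: 46 steps of the kind a 1,3-dipolar cycloaddition of a nitrile ylide to an alkyne: -91.5 kcal/mol, 16%; this step's own class, 2,117 steps: -16.3 kcal/mol, 44%; 409 steps of the kind a retro-hetero-Diels-Alder loss of carbon dioxide from a 3,6-dihydro-2-pyranone to a diene: -0.4 kcal/mol, 53%.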